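`CCC[C@@:6]1([N:2](C)C)[N:9]=[N:5]1`

Looking at the drawing: the carbon that reacts, C6, is a ring carbon with two groups outside the ring, an unbranched propyl chain and a dimethylamino group attached through its nitrogen N2. The other two bonds of C6 go to N9 and N5, and those two nitrogens are joined to each other by a double bond. Here is the step as drawn: `CCC[C@@:6]1([N:2](C)C)[N:9]=[N:5]1>>CCC[C:6][N:2](C)C.[N:9]#[N:5]`. The step drawn here, read from left to right, is a loss of dinitrogen from a diazirine to a carbene.

The reactant is `CCC[C:6]1([N:2](C)C)[N:9]=[N:5]1`. The molecule has one ring, three-membered, made of one carbon and two nitrogens, and every other atom is attached through that ring carbon. N9 and N5 carry no substituents: each has just its bond to C6 and its double bond to the partner nitrogen. N2 carries two methyl groups and C6, and it is the atom directly attached to the reacting carbon. C6 carries no hydrogen on either side of the arrow. The drawing is neutral, with no formal charge on any atom in the reactant or in the products.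

Now the changes. C6-N9 breaks and C6-N5 breaks, two bonds lost from the same carbon, and the ring is gone. N9-N5 rises to a triple bond, and N9 and N5 leave as dinitrogen, `N#N`, bonded to nothing else. What stays behind is `CCC[C:6][N:2](C)C`: C6 now bears two substituents, the propyl chain and the dimethylamino nitrogen N2, with two bonds as drawn where it had four.

On geometries from B3LYP-D3(BJ)/def2-SVP throughout: electronic energies in the gas phase, with barriers from the reactant at its lowest located minimum. This step's barrier is 16.7 kcal/mol at B3LYP/def2-SVP and 17.1 kcal/mol at B3LYP-D3(BJ)/def2-SVP: it moves by +0.4 kcal/mol. In its class, 53 steps computed alike, the same change comes to -0.3 kcal/mol in the median and to between -0.9 kcal/mol and +0.6 kcal/mol in eight of ten: this step lies inside that span. Between B3LYP/def2-SVP and B3LYP-D3(BJ)/def2-SVP the class's median move is small, -0.3 kcal/mol: on a next step of this class computed alike it is the allowance that counts: 0.9 kcal/mol around the barrier at B3LYP/def2-SVP with the median added, as in eight of ten or more of these steps. For this step the sum is 16.4 kcal/mol and the barrier at B3LYP-D3(BJ)/def2-SVP 17.1 kcal/mol: 0.7 kcal/mol apart, within the allowance; with nothing added the two barriers lie 0.4 kcal/mol apart; this step is itself among the 53 steps counted.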